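Two bonds have to be made in `CC(=O)[C:5](C)=[N+:9]=[N-:3].CC(=O)OC[C:7]#[C:6]C>>CC(=O)OC[C:7]1=[C:6](C)[C@:5](C)(C(C)=O)[N:9]=[N:3]1`: C5-C6 and N3-C7. Nothing drawn there breaks outright, yet C5-N9 drops to a single bond, and C6-C7 goes from triple to double. The drawn product holds a ring of five atoms: C5, C6, C7, N3 and N9. As drawn, from left to right, this step is a 1,3-dipolar cycloaddition of a diazo compound to an alkyne.

What has to be known before anyone quotes a barrier for this saddle point? Which kind of energy, counted from which zero, at which level, in which medium? And how far does the number move when one of these is changed?

One convention comes first: the level is ωB97M-V/def2-TZVP//B3LYP-D3(BJ)/def2-SVP in the gas phase, the energies are given in electronic energy and a barrier is counted from the separated molecules, unless something else is named. The saddle point then carries a barrier of 15.8 kcal/mol at ωB97M-V/def2-TZVP//B3LYP-D3(BJ)/def2-SVP in the gas phase, in electronic energy, above the separated molecules.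

Bare electronic energy leaves out vibration. Zero-point energy is the vibrational energy that a molecule keeps even at absolute zero. Adding that term brings a barrier of 17.1 kcal/mol at ωB97M-V/def2-TZVP//B3LYP-D3(BJ)/def2-SVP in the gas phase, in electronic energy with zero-point energy, above the separated molecules. What does enthalpy make of it? The calculation arrives at a barrier of 16.3 kcal/mol at ωB97M-V/def2-TZVP//B3LYP-D3(BJ)/def2-SVP in the gas phase, in enthalpy, above the separated molecules.

Free energy is the next kind, and the treatment of low modes and the standard state both have to be named with it. Four values answer that, each stating its own treatment. One is a barrier of 32.3 kcal/mol at ωB97M-V/def2-TZVP//B3LYP-D3(BJ)/def2-SVP in the gas phase, in free energy (harmonic, 1 atm), above the separated molecules. Another is a barrier of 32.0 kcal/mol at ωB97M-V/def2-TZVP//B3LYP-D3(BJ)/def2-SVP in the gas phase, in free energy (low modes after Grimme, 1 atm), above the separated molecules. The other standard state brings a barrier of 30.4 kcal/mol at ωB97M-V/def2-TZVP//B3LYP-D3(BJ)/def2-SVP in the gas phase, in free energy (harmonic, 1 M), above the separated molecules. Then comes a barrier of 30.1 kcal/mol at ωB97M-V/def2-TZVP//B3LYP-D3(BJ)/def2-SVP in the gas phase, in free energy (low modes after Grimme, 1 M), above the separated molecules.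

What happens to the number when the geometries stay fixed and the method around them varies? With the saddle point and the minima on both sides kept as optimised at B3LYP-D3(BJ)/def2-SVP, the barrier in electronic energy above the separated molecules in the gas phase comes to 11.5 kcal/mol at B3LYP-D3(BJ)/def2-SVP, 10.4 kcal/mol at B3LYP-D3(BJ)/6-31G(d), 15.8 kcal/mol at B3LYP-D3(BJ)/def2-TZVP, 14.0 kcal/mol at M06-2X/6-31G(d) and 15.8 kcal/mol at ωB97M-V/def2-TZVP. Starting from the level of the geometries, going from B3LYP-D3(BJ)/def2-SVP to B3LYP-D3(BJ)/6-31G(d)//B3LYP-D3(BJ)/def2-SVP, in electronic energy in the gas phase, lowers the barrier, counted from the separated molecules, by 1.1 kcal/mol. On the same footing, going from B3LYP-D3(BJ)/def2-SVP to B3LYP-D3(BJ)/def2-TZVP//B3LYP-D3(BJ)/def2-SVP, in electronic energy in the gas phase, raises the barrier, counted from the separated molecules, by 4.3 kcal/mol. The third shift completes the comparison: going from B3LYP-D3(BJ)/def2-SVP to M06-2X/6-31G(d)//B3LYP-D3(BJ)/def2-SVP, in electronic energy in the gas phase, raises the barrier, counted from the separated molecules, by 2.5 kcal/mol.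

One question about the medium remains: what does a surrounding continuum do? For acetonitrile, at B3LYP-D3(BJ)/def2-SVP, in electronic energy, a conductor-like polarizable continuum model of acetonitrile in place of the gas phase raises the barrier, counted from the separated molecules, by 3.7 kcal/mol, and at B3LYP-D3(BJ)/def2-SVP, in electronic energy, the SMD (solvation model based on density) continuum model of acetonitrile in place of the gas phase raises the barrier, counted from the separated molecules, by 3.9 kcal/mol. For toluene, at B3LYP-D3(BJ)/def2-SVP, in electronic energy, a conductor-like polarizable continuum model of toluene in place of the gas phase raises the barrier, counted from the separated molecules, by 2.0 kcal/mol, and at B3LYP-D3(BJ)/def2-SVP, in electronic energy, the SMD (solvation model based on density) continuum model of toluene in place of the gas phase raises the barrier, counted from the separated molecules, by 2.7 kcal/mol.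

Where does the step lead? The step shows a reaction energy of -38.3 kcal/mol at B3LYP-D3(BJ)/def2-SVP in the gas phase, in electronic energy, between the minima at the two ends of the path. The step has a reaction energy of -43.8 kcal/mol at ωB97M-V/def2-TZVP//B3LYP-D3(BJ)/def2-SVP in the gas phase, in electronic energy, between the minima at the two ends of the path.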